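In the labelled drawing `[CH:3]#[N+:6][CH2-:9].C[N:1](C)/[CH:4]=[CH:2]/C=O>>C[N:1](C)[C@H:4]1[CH:3]=[N:6][CH2:9][C@@H:2]1C=O` two new carbon-carbon bonds, C3-C4 and C9-C2, form and close a ring. One molecule is a three-atom chain of carbon, nitrogen and carbon, drawn with a positive nitrogen and a negative methylene end. The other is an alkene with a dimethylamino group at one end and an aldehyde group at the other. The product is a five-membered ring with one nitrogen in it. For the names used from here on, partner A is `[CH:3]#[N+:6][CH2-:9]`, which bears C3, N6 and C9, and partner B is `C[N:1](C)/[CH:4]=[CH:2]/C=O`, which bears N1, C2 and C4. In the calculation at the reactant end of the path the two partners lie side by side in one complex.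

Bond by bond, the Wiberg order (IAO basis, at B3LYP-D3(BJ)/def2-SVP) at the reactant end of the path, then at the transition state, then at the product end: C3-C4 0.00, 0.35, 0.97; C9-C2 0.00, 0.23, 0.96; C4-C2 1.53, 1.36, 0.97; N6-C9 1.66, 1.47, 1.02; N1-C4 1.33, 1.16, 0.99; and C3-N6, as drawn, goes from a triple to a double bond. A synchronicity of 1 would mean that the bonds that form or break (C3-C4 and C9-C2) have all gone through the same share of their change in bond order at the transition state; it is 0.79, and the bonds that only change their order are not counted in it. The transition state has a single imaginary frequency of 412i cm-1; of the stretching of the two forming bonds in that mode C3-C4 makes up the largest share, 60%. C3-C4 joins the chain's terminal carbon that carries one hydrogen to the alkene carbon that bears the dimethylamino group. Both molecules have to be bent out of their resting shapes to meet at the two new bonds, the chain of C3, N6 and C9 as well as the alkene C4-C2, and to reach its shape at the transition state partner A needs 13.7 kcal/mol of electronic energy and partner B 9.3 kcal/mol at B3LYP-D3(BJ)/def2-SVP in the gas phase: the larger part of the distortion is partner A's. Against that cost the computed structure shows an electronic interaction energy of -17.4 kcal/mol between the two distorted partners at the transition state at B3LYP-D3(BJ)/def2-SVP in the gas phase.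

Again reactant end, transition state, product end of the path: the labelled atoms' IAO charges, at B3LYP-D3(BJ)/def2-SVP, in e: C3 -0.26, -0.10, 0.00; N6 0.02, -0.05, -0.26; C9 -0.26, -0.19, -0.14; C4 0.03, 0.01, -0.04; C2 -0.33, -0.29, -0.18; N1 -0.10, -0.16, -0.23. C3 is the end of the chain drawn with a triple bond to N6, and among the labelled atoms C3 has become more positive by 0.16 e on the way to the transition state, more than any other. Counting the whole chain with its hydrogens, partner A as a whole bears a net charge of +0.14 e at the transition state: it has given up that much negative charge to the other partner. For the closing of the ring at C3-C4 and C9-C2 the calculation finds a 6.8 kcal/mol barrier in electronic energy above the separated molecules at ωB97M-V/def2-TZVP//B3LYP-D3(BJ)/def2-SVP in the gas phase.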